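Take nothing on trust, the drawing included. Two bonds have to be made in `C/[C:1](c1cccc([N+](=O)[O-])c1)=[S+:9]\[O-:7].FC(F)(F)[C:2]#[CH:5]>>C[C@:1]1(c2cccc([N+](=O)[O-])c2)[S:9][O:7][C:2](C(F)(F)F)=[CH:5]1`: C1-C5 and O7-C2. Two others must change as drawn: C1-S9 drops to a single bond, and C5-C2 drops to a double bond. Check the atoms one at a time. C1 carries a methyl group and a nitrophenyl ring and is double-bonded to S9. S9 bears the formal plus charge and is joined to O7, which bears the formal minus charge. In the other molecule, C2 carries the trifluoromethyl group and is triple-bonded to C5, and C5 carries the one hydrogen. Now walk round the drawn product: C1 to S9, S9 to O7, O7 to C2, C2 to C5, C5 back to C1. That is a five-membered ring, and the two new bonds are what close it. C1 ends up with four different neighbours: the methyl group, the nitrophenyl ring, S9 and C5. The formal charges on S9 and O7 are gone from the product as drawn.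

As drawn, from left to right, this step is a 1,3-dipolar cycloaddition of a sulfine (a thiocarbonyl oxide) to an alkyne.

A drawing of the two ends leaves the path between them open, so the terms of the account come next. Energies are given in electronic energy at B3LYP-D3(BJ)/def2-SVP in the gas phase, unless something else is named, and a barrier is counted from the complex of the two partners. By bond order is meant the Wiberg bond order in the IAO basis, by charge the IAO charge.

How long are C1-C5 and O7-C2 on the computed path, and at what energy? At 4% of the stretch of the path in which the bonds change the electronic energy at B3LYP-D3(BJ)/def2-SVP in the gas phase is 9.0 kcal/mol above the complex of the two partners, with C1-C5 at 2.63 Å (bond order 0.06), O7-C2 at 2.45 Å (0.07).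

Where does the transition state lie? The transition state comes at 39% of the stretch of the path in which the bonds change, and judged by how far the bond changes have come, the transition state is early.

How high is that saddle point? For it the calculation has a 16.4 kcal/mol barrier in electronic energy above the complex of the two partners at B3LYP-D3(BJ)/def2-SVP in the gas phase. The second level beside it gives a 22.9 kcal/mol barrier in electronic energy above the complex of the two partners at ωB97M-V/def2-TZVP//B3LYP-D3(BJ)/def2-SVP in the gas phase. The path runs in one stage.

Back to C1 and C5, and to O7 and C2: what are their lengths and bond orders beyond the saddle point? At 51% of the stretch of the path in which the bonds change the electronic energy at B3LYP-D3(BJ)/def2-SVP in the gas phase is 13.8 kcal/mol above the complex of the two partners, with C1-C5 at 2.12 Å (bond order 0.50), O7-C2 at 1.95 Å (0.48).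

At 51% of that stretch the path is not yet at its end: the energy there lies 69.7 kcal/mol above the minimum at the product end of the path. The calculation gives a reaction energy in electronic energy between the minima at the two ends of the path at B3LYP-D3(BJ)/def2-SVP in the gas phase that comes to -55.9 kcal/mol. Oxidised sulfur needs a larger basis than def2-SVP. This step's reaction energy is better taken from ωB97M-V/def2-TZVP, which on the same geometries gives -49.0 kcal/mol.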